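How high is the barrier for this motion? I start with the drawing.

`C(c1cc[cH:5][c:9](c1[OH:6])[NH:2][C:1](=[O:4])[c:7]1ccc(c[cH:3]1)F)(C1CCN(CC1)C)=O`

I see a piperidine ring with a methyl group on its nitrogen. The ring carbon opposite that nitrogen carries a ketone. The ketone carbon joins a benzene ring. On that benzene ring, the hydroxyl group with O6 sits between the carbon bearing the ketone and C9. C9 carries N2, and C5 is its other ring neighbour. N2 holds H2 and the carbonyl carbon C1. C1 holds O4 and C7. C7 belongs to another benzene ring, with a fluorine on the carbon opposite C7.

No bond forms or breaks: this is a rotation around the carbon-nitrogen bond in an N-aryl amide.

I mark the groups on this bond: O4 and C7 on C1, H2 and C9 on N2. The hydroxyl group stands beside N2 on the benzene ring.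

The origin of both energies and geometries is a neural network potential, OrbMol v2.

Now I list what the drawing leaves open. Which group on N2 faces O4 at each end? How does the bond itself respond at the top? Does N2 keep its bonds in one plane? What happens between H2 and O6? Do the aromatic rings stay still? Which end lies lower, and by how much?

I take the first question. At the outset C9 stands on the side of O4, and at the finish H2 does. At the outset the torsion angle O4-C1-N2-C9 is about 0°, at the top -74°, at the finish about -155°. The dihedral angle O4-C1-N2-H2 moves from about -170° at the outset to 50° at the top and to about -5° at the finish. At the top both groups on N2 lean toward O4, one on each face of the carbonyl plane.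

Now I look at the bond and its nitrogen. At the top C1-N2 reads 1.46 Å; it is 1.37 Å at the outset and 1.38 Å at the finish. At the outset the total of the bond angles around N2 is 359°, at the top about 335°, at the finish 354°.

Then I check the hydroxyl side. At the top H2···O6 comes to 3.7 Å; it is 2.1 Å at the outset and 3.3 Å at the finish.

The aromatic rings come next. C9-N2 turns as well on the way. The departure from flat about C9-N2 runs from about 10° at the outset to about 40° at the top and to about 50° at the finish. I move across to the fluorinated ring. The departure from flat about C1-C7 goes from about 25° at the outset to about 0° at the top and to about 35° at the finish. C1-C7 is 1.50 Å at the outset, 1.48 Å at the top and 1.50 Å at the finish.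

I have the shapes, and I turn to the numbers behind them.

OrbMol v2 aims to copy ωB97M-V in def2-TZVPD.

I read the energies last.

Barriers count from the starting form, in gas-phase electronic energy.

The barrier is a saddle point 16.5 kcal/mol above the start.

The barrier rests on one initial conformer.

The second minimum sits 5.6 kcal/mol above the first. I also note 10.9 kcal/mol for the reverse step.

Another route stays open on my page.

Just one of the two paths over the top was followed.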